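`CO[B:9](OC)[CH2:6][C:3]#[C:5]c1ccco1.[CH2:4]=[O:7]>>CO[B:9](OC)[O:7][CH2:4][C:5](c1ccco1)=[C:3]=[CH2:6]`

`CO[B:9](OC)[CH2:6][C:3]#[C:5]c1cccnc1.[CH2:4]=[O:7]>>CO[B:9](OC)[O:7][CH2:4][C:5](c1cccnc1)=[C:3]=[CH2:6]`

The pair shown is made of two reactions of a single class: each time, from left to right as drawn, a propargylboration of an aldehyde, in which the far end of the triple bond takes the carbonyl carbon over a ring of six.

The 2-furyl member and the 3-pyridyl member share the same reacting atoms. On the left-hand side of each stand two molecules: formaldehyde, with C4 double-bonded to O7, and a propargyl boronic ester, in which B9 carries two methoxy groups and the methylene carbon C6, and C6 is joined to C3 of the triple bond C3-C5. On the right-hand side of each stands one molecule, an allene whose three carbons run C6, C3, C5, with C6 as a bare methylene end. Its other end, C5, carries the chain C4, O7, B9, and B9 now has three oxygens on it.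

Two bonds are new on the right: C5-C4 and B9-O7. C6-B9 is gone. Between atoms that stay joined, C3-C6 is single on the left and double on the right, C5-C3 is triple on the left and double on the right, and O7-C4 is double on the left and single on the right.

The one group that is changed is the ring on C5: a five-membered ring with one oxygen in the 2-furyl member, a six-membered ring with one nitrogen in the 3-pyridyl member. On the left-hand side the ring sits directly on C5, the alkyne carbon with C3 between it and C6. On the right-hand side it sits on that same atom, beside C4. Each side therefore has the group on an atom whose bonds change.

Neither kind of energy has structures of its own: structures and harmonic frequencies are those of B3LYP-D3(BJ)/def2-SVP; the level B3LYP-D3(BJ)/def2-SVP and the gas phase are common to the four reaction energies; right-hand side less left-hand side, taken between the separate, relaxed molecules of the two sides: that is either member's reaction energy; two reaction energies within 1.0 kcal/mol of each other are too close to call; otherwise the more negative one is named as the lower; in the free energies the temperature is 298.15 K and each molecule is an ideal gas at 1 atm; where two molecules become one, the free motion of two is traded for vibration in one, and the entropy so lost puts the reaction energy in free energy above the electronic one.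

In electronic energy, -51.4 kcal/mol is computed as the reaction energy of the 2-furyl member, -49.6 kcal/mol as that of the 3-pyridyl member; the two differ by 1.8 kcal/mol, with the 2-furyl member the lower.

Taken in free energy, the reaction energy is -33.9 kcal/mol in the 2-furyl member's case and -33.8 kcal/mol in the 3-pyridyl member's; neither is named as the lower, since 0.1 kcal/mol is too close to call.

Run the 3-pyridyl member's reaction forwards and the 2-furyl member's backwards, on paper: the energy of that exchange is the 3-pyridyl member's reaction energy less the 2-furyl member's.

On going from electronic energy to free energy the reaction energy of the 2-furyl member shifts by +17.5 kcal/mol, the one of the 3-pyridyl member by +15.8 kcal/mol: the difference goes from +1.8 kcal/mol to +0.1 kcal/mol, a change of 1.7 kcal/mol.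

In this class, where 37 pairs of 41 reactions are counted, by size, reaction energies shift by 16.4 kcal/mol in the median and differences change by 1.0 kcal/mol; eight in ten differences change by no more than 1.3 kcal/mol; a lower member can be named in electronic energy in 26 pairs: in free energy the same member is lower in 23, the other in none, and the call is too close in 3; this pair is one of the pairs counted for the class.

For a pair of the class that was not counted, estimate the difference in free energy by the one in electronic energy; eight times out of ten the two lie within 1.3 kcal/mol; in 23 of the 26 ranked pairs the lower member stays the same; single reaction energies are shifted at least twice as much, 16.4 kcal/mol against 1.0 kcal/mol in the median; the accuracy of the harmonic treatment is not what these counts test.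

Carried over unchanged, this pair's difference would be off by 1.7 kcal/mol, outside the 1.3 kcal/mol allowed; the 2-furyl member lies lower in electronic energy, while in free energy no lower member can be named.

How often such an estimate holds was counted on some computed cases of the class; for further cases it may hold less often.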